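Question: how does the bicyclic ether `CC12C[O:5][CH:4](C1)[CH2:7]2` open to `CC1([CH3:7])C[O+:5]=[C-:4]C1`, where along the path does the transition state lie, and how high is the barrier?

Start with what the drawn structures show. C4 is a ring carbon that carries the hydrogen H4 and is bonded to the ring oxygen O5, to the methylene carbon C7 and to one further methylene group. C7 is a one-carbon bridge between C4 and the quaternary carbon that bears the methyl group. In the product C4 has only two neighbours and is drawn with a negative formal charge, next to O5 with a positive one, inside a five-membered ring. C7 has become a second methyl group on the quaternary carbon. Three bonds must therefore change as drawn: C4-C7 breaks, C4-H4 breaks, and C7-H4 forms. The three reacting atoms C4, H4 and C7 make up a ring of three atoms at the transition state.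

What would one expect from the structures alone? The forecaster reasoned that the step is the reverse of a carbene insertion into a carbon-hydrogen bond. It reasoned that a closed-shell ether must be turned into a divalent carbon species, so the barrier should be high. The forecaster argued that a carbene engages the hydrogen at the start of an insertion, and that the carbon-carbon bond should close at the end. Read backward, C4-C7 should weaken ahead of C4-H4, and the hydrogen would move only once the carbon skeleton has opened. The forecaster therefore pictured a path in two stages, a carbon-carbon stretch and then a hydrogen shift. The forecaster judged that the product should lie high above the reactant, so the transition state was expected to be late.

Now follow the path from the reactant end. Two conventions are needed for that. For the energies, the level is B3LYP-D3(BJ)/def2-SVP in the gas phase and the energies are given in electronic energy, unless something else is named; a barrier is counted from the minimum at the reactant end of the path. For the bonding, the charges are IAO charges and the bond orders are of Wiberg's kind, in the IAO basis.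

Look at the triangle of C4, H4 and C7 near the start of the stretch, and ask where H4 sits and how long the bridge bond is: at 6% of the stretch of the path in which the bonds change the electronic energy at B3LYP-D3(BJ)/def2-SVP in the gas phase is 44.7 kcal/mol above the minimum at the reactant end of the path, with C7-H4 at 2.17 Å (bond order 0.01), C4-H4 at 1.10 Å (0.92), C4-C7 at 2.03 Å (0.83).

Next, where does the top of the path lie? In the calculation the transition state comes at 38% of the stretch of the path in which the bonds change. On the position: the blind forecast that the transition state would be late does not hold: judged by how far the bond changes have come, the transition state is early.

How high is that top? The calculation gives a barrier of 67.5 kcal/mol in electronic energy above the minimum at the reactant end of the path at B3LYP-D3(BJ)/def2-SVP in the gas phase. On the same geometries it gives a barrier of 70.9 kcal/mol in electronic energy above the minimum at the reactant end of the path at ωB97M-V/def2-TZVP//B3LYP-D3(BJ)/def2-SVP in the gas phase. On the height: the blind forecast of 65.0 kcal/mol for the barrier in electronic energy above the minimum at the reactant end of the path at B3LYP-D3(BJ)/def2-SVP in the gas phase came out 2.5 kcal/mol too low.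

Do the bonds of the triangle change one by one? For the bridge bond the calculation finds that C4-C7 is half changed at 43% of the stretch of the path in which the bonds change. For the two bonds to the hydrogen, C4-H4 is half changed at 45% of that stretch, and C7-H4 is half changed at 46% of that stretch. On the sequence: the blind forecast that C4-C7 would change before C4-H4 along the path stays open: the calculation does not settle it. On the shape of the path: the forecast that the path would run in two stages does not hold: the path runs in one stage.

Finally look at the same three atoms at the product end of the stretch: at 99% of the stretch of the path in which the bonds change the electronic energy at B3LYP-D3(BJ)/def2-SVP in the gas phase is 39.8 kcal/mol above the minimum at the reactant end of the path, with C7-H4 at 1.10 Å (bond order 0.91), C4-H4 at 1.97 Å (0.05), C4-C7 at 2.52 Å (0.05).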